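On seeing the two structures, the forecaster thought of a cycloaddition in which a four-atom unit carrying a carbonyl oxygen meets the double bond of a cyclic enol ether. The drawn reaction is `[CH2:1]=[CH:6][CH:9]=[O:8].C1CO[CH:5]=[CH:2]C1>>C1CO[C@H:5]2[O:8][CH:9]=[CH:6][CH2:1][C@H:2]2C1`. Partner A is `[CH2:1]=[CH:6][CH:9]=[O:8]`, which bears C1, C6, O8 and C9, and partner B is `[CH:2]1=[CH:5]OCCC1`, which bears C2 and C5. Read from the drawing, C1-C2 forms and O8-C5 forms, and the reacting atoms make a ring of six atoms at the endo transition state.

The forecaster reasoned that the carbonyl oxygen would leave the four-atom unit short of electrons. It reasoned that the ring oxygen next to C5 would push electron density toward C2. The best overlap was therefore expected between C2 and C1. The oxygen end was expected to trail, since C5 was thought to be steadied by its neighbouring ring oxygen as positive character developed there. The carbon-carbon contact should then be the tighter of the two at the saddle point, and the carbon-oxygen contact should still be long. For the barrier, the forecaster assumed a middling height for a gas-phase cycloaddition of this type. It reasoned that counting from a complex of the two molecules would add somewhat to the climb, since that complex should be stabilised by the pairing of dipoles. The forecaster argued that an exothermic reaction with long forming bonds should have its transition state on the early side.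

Geometry comes before energy. The optimised saddle point, which carries a single imaginary frequency of 519i cm-1, has C1-C2 measuring 1.96 Å at the transition state. The forecast of 2.15 Å for C1-C2 is 0.19 Å longer than the calculated value. The second contact of the new ring is O8-C5 measuring 2.37 Å. On that distance, the forecast of 2.55 Å for O8-C5 is 0.18 Å longer than the calculated value. For reference, the finished ring shows C1-C2 measuring 1.54 Å at the product end of the path and O8-C5 measuring 1.43 Å.

The motion along the reaction coordinate can be split between the two contacts: C1-C2 makes up 85% of the stretching of the two forming bonds in the imaginary mode.

How much bonding these distances represent needs a definition: the bond orders are of Wiberg's kind, in the IAO basis and the charges are IAO charges, at B3LYP-D3(BJ)/def2-SVP. By that measure, C1-C2 has covered 53% of the way to its product bond order at the transition state, while O8-C5 has covered 20% of the way to its product bond order. Averaged, the two forming bonds have made 36% of their change in bond order on average. As to where the saddle point lies on the path, the blind forecast that the transition state would be early holds: this is an early transition state.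

The electron flow between the molecules is also available. In the frontier orbitals, the gap from the HOMO of partner B to the LUMO of partner A at B3LYP-D3(BJ)/def2-SVP, 3.9 eV, is smaller than the gap from the HOMO of partner A to the LUMO of partner B at B3LYP-D3(BJ)/def2-SVP, 8.0 eV. In the charges, partner A has taken up 0.30 e of charge at the transition state.

The energies remain, and their convention has to be fixed: energies are given in electronic energy at ωB97M-V/def2-TZVP//B3LYP-D3(BJ)/def2-SVP in the gas phase, unless something else is named, and a barrier is counted from the complex of the two partners. The far side of the path is reached with a -31.2 kcal/mol reaction energy in electronic energy between the minima at the two ends of the path at ωB97M-V/def2-TZVP//B3LYP-D3(BJ)/def2-SVP in the gas phase. A decomposition at the geometry level assigns 19.1 kcal/mol of electronic energy to distort partner A into its transition-state shape at B3LYP-D3(BJ)/def2-SVP in the gas phase. The other molecule requires 11.8 kcal/mol of electronic energy to distort partner B into its transition-state shape at B3LYP-D3(BJ)/def2-SVP in the gas phase. Set against these costs is an electronic interaction energy of -13.8 kcal/mol between the two distorted partners at the transition state at B3LYP-D3(BJ)/def2-SVP in the gas phase. How much the choice of functional and basis matters can be read from a series of single points: on the geometries optimised at B3LYP-D3(BJ)/def2-SVP, the saddle point's and those of the minima on both sides, the barrier in electronic energy above the complex of the two partners in the gas phase comes to 21.6 kcal/mol at B3LYP-D3(BJ)/def2-SVP, 23.8 kcal/mol at B3LYP/6-31G(d), 23.0 kcal/mol at B3LYP-D3(BJ)/def2-TZVP, 24.3 kcal/mol at ωB97X-D/def2-SVP and 26.2 kcal/mol at ωB97M-V/def2-TZVP. The reference value for the climb is a barrier of 26.2 kcal/mol in electronic energy above the complex of the two partners at ωB97M-V/def2-TZVP//B3LYP-D3(BJ)/def2-SVP in the gas phase. The blind forecast of 22.0 kcal/mol for the barrier in electronic energy above the complex of the two partners at ωB97M-V/def2-TZVP//B3LYP-D3(BJ)/def2-SVP in the gas phase lies 4.2 kcal/mol under the calculated value.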